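Let us start with the bonds in `CC[N+:4](=[CH2:2])[O-:1].C/[N:3]=[CH:7]/CC(F)(F)F>>CC[N:4]1[CH2:2][C@@H:7](CC(F)(F)F)[N:3](C)[O:1]1`: C2-C7 and O1-N3 have to form. C2-N4 drops to a single bond, and C7-N3 drops to a single bond as well. On the left of the board we have two molecules. C2 is the methylene end of the first one, bonded to N4, which also carries O1 and an ethyl group; N4 bears the formal positive charge and O1 the formal negative one. In the second molecule, C7 is double-bonded to N3. N3 carries a methyl group, and C7 carries a chain that ends in the trifluoromethyl group. On the right, N4, C2, C7, N3 and O1 make up a ring of five atoms, O1 is bonded to both nitrogens, and C7 is a stereocentre.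

As drawn, from left to right, this step is a 1,3-dipolar cycloaddition of a nitrone to an imine. This way round is computed here as a rival to the other one; whether partners of these two kinds take it in an experiment is not said here.

The saddle point we are looking at is the exo one. What is open for us? How high does it stand above the two molecules apart? How far does that number move when we keep the structures and change the level of theory? And where does the step land?

For the height, we have to say what we are counting. Barriers are counted from the separated molecules; unless something else is named they are given in electronic energy, in the gas phase, at ωB97M-V/def2-TZVP//B3LYP-D3(BJ)/def2-SVP. With that agreed, the calculation gives a barrier of 21.8 kcal/mol in electronic energy above the separated molecules at ωB97M-V/def2-TZVP//B3LYP-D3(BJ)/def2-SVP in the gas phase.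

This saddle point can carry other correct figures, so we turn to the level of theory. On the geometries optimised at B3LYP-D3(BJ)/def2-SVP, the saddle point's and those of the minima on both sides, the barrier in electronic energy above the separated molecules in the gas phase comes to 14.2 kcal/mol at B3LYP-D3(BJ)/def2-SVP, 13.6 kcal/mol at B3LYP-D3(BJ)/6-31G(d), 20.6 kcal/mol at M06-2X/6-311+G(d,p), 23.3 kcal/mol at M06-2X/def2-TZVP and 21.8 kcal/mol at ωB97M-V/def2-TZVP.

Now we take each level in turn and hold it against the one used for the geometries. Our starting comparison is this: set against B3LYP-D3(BJ)/def2-SVP, B3LYP-D3(BJ)/6-31G(d)//B3LYP-D3(BJ)/def2-SVP moves the barrier, counted from the separated molecules, by 0.6 kcal/mol, which counts as about the same, both in electronic energy in the gas phase. Next, set against B3LYP-D3(BJ)/def2-SVP, M06-2X/6-311+G(d,p)//B3LYP-D3(BJ)/def2-SVP raises the barrier, counted from the separated molecules, by 6.4 kcal/mol, both in electronic energy in the gas phase. And with the remaining basis, set against B3LYP-D3(BJ)/def2-SVP, M06-2X/def2-TZVP//B3LYP-D3(BJ)/def2-SVP raises the barrier, counted from the separated molecules, by 9.1 kcal/mol, both in electronic energy in the gas phase.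

That leaves the ring on the right of the board, at the far end of the path.

The step ends with a reaction energy of 5.0 kcal/mol in electronic energy between the minima at the two ends of the path at ωB97M-V/def2-TZVP//B3LYP-D3(BJ)/def2-SVP in the gas phase.

We find a reaction energy of 11.3 kcal/mol in electronic energy between the minima at the two ends of the path at B3LYP-D3(BJ)/def2-SVP in the gas phase.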